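`C[C@H:2](c1ccccc1)/[CH:8]=[CH:1]\[CH:4]=[CH2:7]`

Two bonds to one hydrogen have to change in this step: H2-C2 breaks and H2-C7 forms. In the reactant `C[C@H:2](c1ccccc1)/[CH:8]=[CH:1]\[CH:4]=[CH2:7]`, H2 stands on C2, the carbon that also bears the methyl group and the phenyl ring. From C2 the chain runs through C8, C1 and C4 to the terminal methylene carbon C7. In the product `C/[C:2](c1ccccc1)=[CH:8]/[CH:1]=[CH:4]\[CH3:7]`, the former H2 is found on C7, which has turned into a methyl group. The double bonds are redrawn along the chain. C2-C8 rises to a double bond, and C1-C4 rises to a double bond. C8-C1 drops to a single bond, and C4-C7 drops to a single bond. The hydrogen thus passes from one end of a chain of five carbon atoms to the other, and the diene unit ends up next to the phenyl ring.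

The structures say which bonds change; they carry no energy. A review that quotes a barrier for such a shift quotes it for one method. How high is the barrier where the geometries were optimised? What do the other two methods give for the same stationary points? By how much does the number move between them? How does the reaction energy respond?

The convention comes before any value: barriers are counted from the reactant at its lowest located minimum; unless something else is named they are given in electronic energy, in the gas phase, at B3LYP-D3(BJ)/def2-SVP. For the hydrogen transfer the calculation gives a barrier of 33.3 kcal/mol in electronic energy above the reactant at its lowest located minimum at B3LYP-D3(BJ)/def2-SVP in the gas phase. Two further methods were applied to this hydrogen transfer. For the one, the calculation gives a barrier of 36.2 kcal/mol in electronic energy above the reactant at its lowest located minimum at B3LYP/def2-SVP//B3LYP-D3(BJ)/def2-SVP in the gas phase. For the other, it gives a barrier of 37.0 kcal/mol in electronic energy above the reactant at its lowest located minimum at M06-2X/6-311+G(d,p)//B3LYP-D3(BJ)/def2-SVP in the gas phase.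

The reaction energies are taken in the same order. The calculation gives a reaction energy of -6.7 kcal/mol in electronic energy between the separate, relaxed molecules of the two sides at B3LYP-D3(BJ)/def2-SVP in the gas phase. Next comes a reaction energy of -7.0 kcal/mol in electronic energy between the separate, relaxed molecules of the two sides at B3LYP/def2-SVP//B3LYP-D3(BJ)/def2-SVP in the gas phase. The third value is a reaction energy of -5.3 kcal/mol in electronic energy between the separate, relaxed molecules of the two sides at M06-2X/6-311+G(d,p)//B3LYP-D3(BJ)/def2-SVP in the gas phase.

What remains is the displacement of the barrier between the methods. According to the calculation, going from B3LYP-D3(BJ)/def2-SVP to B3LYP/def2-SVP//B3LYP-D3(BJ)/def2-SVP, in electronic energy in the gas phase, raises the barrier, counted from the reactant at its lowest located minimum, by 3.0 kcal/mol. Likewise, going from B3LYP-D3(BJ)/def2-SVP to M06-2X/6-311+G(d,p)//B3LYP-D3(BJ)/def2-SVP, in electronic energy in the gas phase, raises the barrier, counted from the reactant at its lowest located minimum, by 3.7 kcal/mol.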